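The reaction `C=CC[N+:4](=[CH2:7])[O-:8].O=C/[CH:6]=[CH:9]/C(F)(F)F>>C=CC[N:4]1[CH2:7][C@H:6](C=O)[C@@H:9](C(F)(F)F)[O:8]1` starts from a nitrone with an allyl group on N4. In the cyclopropyl member, the nitrone `[CH2:7]=[N+:4]([O-:8])C1CC1` carries a cyclopropyl group on that atom. The partner in both members is `O=C/[CH:6]=[CH:9]/C(F)(F)F`, with a formyl group on C6 and a trifluoromethyl group on C9. The varied group stands on N4, and N4 forms no new bond. It is bonded to C7 and O8, the two nitrone atoms that do. C7-C6 forms and O8-C9 forms, while C7-N4 and C6-C9 drop to single bonds, and the product has a five-membered ring.

The forecaster reasoned that the allyl group would act as an ordinary alkyl group with a flexible tail able to reach back toward the enal. The cyclopropyl ring was expected to donate slightly better, which should help the nitrone a little. The forecaster thought that the rigid ring could not wrap toward the enal as the allyl chain could. The forecaster judged that these effects would pull in opposite directions. The forecaster concluded that the two barriers would be nearly indistinguishable because the group stood on nitrogen and on no reacting carbon.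

Here the level is ωB97M-V/def2-TZVP//B3LYP-D3(BJ)/def2-SVP in the gas phase, energies are told in electronic energy and a barrier is measured from the separated molecules, save where something else is named. The blind forecast that the two barriers would come out about the same does not hold: the barrier in electronic energy above the separated molecules at ωB97M-V/def2-TZVP//B3LYP-D3(BJ)/def2-SVP in the gas phase for the cyclopropyl member, 8.3 kcal/mol, is higher than that for the allyl member, 4.7 kcal/mol. As for the size of the gap, the blind forecast of 0.5 kcal/mol for the gap between the two barriers in electronic energy above the separated molecules at ωB97M-V/def2-TZVP//B3LYP-D3(BJ)/def2-SVP in the gas phase came out 3.1 kcal/mol too small. Between the two groups on N4, the barrier in electronic energy above the separated molecules at ωB97M-V/def2-TZVP//B3LYP-D3(BJ)/def2-SVP in the gas phase of the allyl member lies 3.6 kcal/mol below that of the cyclopropyl member.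

At the transition state of the allyl member, the reacting atoms form a ring of five atoms; the shape is exo, with formyl as the reference group, and s-trans at the carbonyl group on C6. The cyclopropyl member has a ring of five reacting atoms and the shape exo, s-trans. By bond order is meant the Wiberg bond order in the IAO basis, by charge the IAO charge, at B3LYP-D3(BJ)/def2-SVP. The forming bonds to ask about are those that end on C7 and O8, the neighbours of N4. In the calculation for the cyclopropyl group, O8-C9 and C7-C6 are about equally far along at the transition state of the cyclopropyl member. Across the pair, the two members are about the same in the mean share of their change in bond order that the two forming bonds have made, the charge on C7, the charge on O8, the charge on C6, the charge on C9 and the synchronicity, all at the transition state.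

The step ends at the products `C=CCN1C[C@H](C=O)[C@@H](C(F)(F)F)O1` and `O=C[C@H]1CN(C2CC2)O[C@@H]1C(F)(F)F`, and the reaction energy in electronic energy between the separate, relaxed molecules of the two sides at ωB97M-V/def2-TZVP//B3LYP-D3(BJ)/def2-SVP in the gas phase for the cyclopropyl member, -34.7 kcal/mol, and that for the allyl member, -35.2 kcal/mol, are about the same. For the two barriers at the geometry's own level, the barrier in electronic energy above the separated molecules at B3LYP-D3(BJ)/def2-SVP in the gas phase for the allyl member, -0.7 kcal/mol, is lower than that for the cyclopropyl member, 3.8 kcal/mol.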